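When this carboxylate meets the fluorobenzyl bromide, what do the reacting bonds look like at the saddle point, and how high is the barrier?

Let us read the drawing together: `C[C@]1([C:8]([O-:1])=O)OC[C@H](CCCCc2c(C)oc(n2)-c2ccccc2)CO1.c1c([CH2:6][Br:9])ccc(F)c1>>[CH2:6]([O:1][C:8]([C@]1(C)OC[C@H](CO1)CCCCc1c(oc(-c2ccccc2)n1)C)=O)c1ccc(cc1)F.[Br-:9]`

The step is an SN2 attack on an alkyl halide by a carboxylate.

One new bond forms, O1-C6, and one breaks, C6-Br9. On the left, O1 is the oxygen drawn with the minus sign, bonded to the carboxylate carbon C8, and C8 is bonded to a ring carbon that carries a methyl group and two ring oxygens. C6 is a methylene carbon bonded to Br9 and to a benzene ring with fluorine para to it. On the right, the minus sign stands on Br9, and O1 is the single-bonded ester oxygen, joined to C6.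

Now the open questions. How is O1 placed relative to Br9 around C6? How long are the two bonds at C6, and how much have they changed? Which partner gives up electrons?

Around C6, the computed structure has O1-C6-Br9 at 166° in the transition structure. For the two bonds, the calculation shows lengths of 2.10 Å for O1-C6 and 2.45 Å for C6-Br9 at the saddle point. To compare, the two drawn sides give C6-Br9 measuring 1.98 Å at the path's reactant end and O1-C6 measuring 1.46 Å in the path's last minimum.

For bond orders, note that bond orders (Wiberg) and charges were taken from GFN2-xTB. What do they say about the same structure? It has O1-C6 with a bond order of 0.26 at the saddle and C6-Br9 with a bond order of 0.51. The carboxylate side shows C8-O1 with a bond order of 1.43.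

And the electrons? The substrate has given up charge at the transition state, and the fluorobenzyl bromide has taken up charge at the saddle point.

That leaves the height.

The source of both energies and geometries is OrbMol v2 (a neural network potential).

To read it, barriers count from the complex of both partners, as gas-phase free energy (298 K and 1 atm, low modes after Grimme), except where stated.

For this step, the computation finds a 13.2 kcal/mol barrier. The barrier belongs to a single initial conformer. The potential stands in for ωB97M-V in def2-TZVPD.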